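Which groups sit on the reacting atoms? In `C[CH:4]=O` the carbon C4 carries a methyl group, a doubly bonded oxygen and the hydrogen H4. The partner `[H]/[N:2]=[N:7]/[N:6]=[CH2:3]` is a chain of three nitrogens ending in a methylene carbon: N2 bears a hydrogen and is drawn doubly bonded to N7, N7 is singly bonded to N6, and N6 is drawn doubly bonded to C3.

What has to happen to reach `[H]/[N:2]=[N+:7](/[NH:6][CH2-:3])[C:4](C)=O`? The bond C4-N7 forms, the bond H4-N6 forms, and the bond C4-H4 breaks. As drawn, C3-N6 drops to a single bond. In the product N7 carries a formal positive charge and C3 a formal negative one.

What would one expect from the structures alone? The forecaster reasoned that N7 offers a lone pair to the carbonyl carbon, so that the carbon-nitrogen contact should close ahead of the hydrogen shift. It thought that H4 would move across to N6 only once C4 had become pyramidal and its bond to hydrogen had been weakened. The forecaster pictured one saddle with a shelf between addition and hydrogen transfer, and it judged that the path would run in two stages. The forecaster argued that the charge-separated product should lie above the reactants, so it expected a late transition state. The forecaster thought that nothing would steady the carbanion at C3, and its barrier guess was set accordingly.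

Some conventions are needed to follow the path: bond orders are Wiberg bond orders in the IAO basis and charges are IAO charges, and the level is B3LYP-D3(BJ)/def2-SVP in the gas phase and the energies are given in electronic energy, unless something else is named; a barrier is counted from the complex of the two partners.

Where do the atoms stand a short way into the stretch? The distance from C4 to N7 and the position of H4 are the things to look at: 25% into the stretch of the path in which the bonds change, the electronic energy at B3LYP-D3(BJ)/def2-SVP in the gas phase stands at 14.3 kcal/mol above the complex of the two partners; H4-N6 is 2.74 Å long (bond order 0.00), C4-N7 is 1.90 Å long (0.34), C4-H4 is 1.13 Å long (0.88).

The next thing to watch is the hydrogen, both its bond to C4 and its distance from N6. In the calculation, 76% into that stretch the energy stands at 44.3 kcal/mol; H4-N6 is 1.70 Å long (bond order 0.12), C4-N7 is 1.54 Å long (0.74), C4-H4 is 1.33 Å long (0.56).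

Do the bonds change one after the other? C4-N7 is half changed at 47% of the stretch of the path in which the bonds change, while H4-N6 is half changed at 85% of that stretch. Concerning the sequence, the blind forecast that C4-N7 would change before H4-N6 along the path holds: along the path C4-N7 changes before H4-N6.

Is there a shelf on the way? The forecast that the path would run in two stages does not hold: the path has a single stage.

Where does the saddle point lie? According to the computed path, the transition state lies at 84% of the stretch of the path in which the bonds change. On its position, the blind forecast that the transition state would be late holds: judged by how far the bond changes have come, the transition state is late.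

How high is the climb? The path's own top corresponds to a barrier in electronic energy above the complex of the two partners at B3LYP-D3(BJ)/def2-SVP in the gas phase that comes to 52.6 kcal/mol. A single-point energy on the same geometries yields a barrier in electronic energy above the complex of the two partners at ωB97M-V/def2-TZVP//B3LYP-D3(BJ)/def2-SVP in the gas phase that comes to 64.1 kcal/mol. As to the height, the blind forecast of 42.0 kcal/mol for the barrier in electronic energy above the complex of the two partners at B3LYP-D3(BJ)/def2-SVP in the gas phase came out 10.6 kcal/mol too low.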